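Bonds to make in `[CH:8]#[N+:4][O-:1].O=C1CCC[C:6](Cl)=[CH:3]1>>O=C1CCC[C@@:6]2(Cl)[O:1][N:4]=[CH:8][C@@H:3]12`: C8-C3 and O1-C6, both new. Nothing is cut outright and no atom leaves; the chlorine on C6 stays there. What has to give way is bond order. C3-C6 drops to a single bond. C8-N4 is drawn triple on the left and double on the right. N4-O1 is drawn single on both sides.

Partner one, `[CH:8]#[N+:4][O-:1]`: a nitrile oxide, three heavy atoms in a row, with C8 at one end carrying its one hydrogen, N4 formally positive in the middle, and O1 formally negative at the other end. Partner two, `O=C1[CH:3]=[C:6](Cl)CCC1`: a six-membered carbon ring holding a ketone carbonyl, three methylene groups and the alkene C3-C6. C3 is the ring carbon joined to the carbonyl carbon, and it holds one hydrogen. C6 holds the chlorine and is joined to the methylene chain.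

Which end goes where? Read it off the product, `O=C1CCC[C@@:6]2(Cl)[O:1][N:4]=[CH:8][C@@H:3]12`: C8 is bonded to C3, next to the carbonyl, and O1 is bonded to C6, which now bears chlorine and oxygen on the same carbon. The new ring in the product runs O1, N4, C8, C3, C6: five atoms, fused to the old six-membered ring along C3-C6. The formal charges are gone, and N4 is neutral with its double bond to C8. Neighbour count: C8 goes from two to three, O1 from one to two, C3 and C6 from three to four. Both C3 and C6 are stereocentres in the product. The carbonyl group and the three methylene groups come through as drawn.

This step has a single saddle point, and there the reacting atoms form a ring of five.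

No structure was relaxed in a solvent: each number there rests on single points at the gas-phase geometries and is set against the gas phase; energies are electronic, at B3LYP-D3(BJ)/def2-SVP, the barrier counted from the complex of the two partners; 0.5 kcal/mol or less counts as about the same.

The calculation gives this step a barrier of 16.9 kcal/mol in the gas phase.

The conductor-like model lowers the barrier by 0.5 kcal/mol in acetonitrile and lowers it by 0.2 kcal/mol in toluene: both count as about the same as in the gas phase.

SMD lowers the barrier by 0.8 kcal/mol in acetonitrile and lowers it by 0.1 kcal/mol in toluene: the second counts as about the same as in the gas phase.

The conductor-like model and SMD lie within 0.5 kcal/mol of each other in the barrier, for each solvent.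

Charges are IAO charges.

The labelled atoms are C8, N4 and O1 of the nitrile oxide and C3 and C6 of the ring alkene; at them C8-C3 and O1-C6 form, C3-C6 drops to a single bond, and C8-N4 goes from triple to double as drawn.

The labelled atoms bear 0.22 e less charge, whatever its sign, at the transition state than at the reactant end of the path.

Take 100 steps computed alike whose labelled atoms bear over 0.10 e less charge, signs aside, at the transition state: acetonitrile in the conductor-like model lowers the barrier in 31 of them, leaves it about the same in 35 and raises it in 34; this step is among the 35 with about the same barrier; in SMD acetonitrile lowers this step's barrier.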